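Let us put the first structure on the board and read it before anything changes: `CC(C)=CC(=O)C=O`, or, with labels on the atoms that take part, `C[C:3](C)=[CH:2][C:9](=O)[CH:5]=O`. It is an open chain of carbons. C3 carries two methyl groups and is double bonded to C2. C2 bears one hydrogen and is single bonded to C9, a ketone carbon with an oxygen of its own. C9 in turn is single bonded to C5, and C5 is an aldehyde carbon, with one hydrogen and a double bond to oxygen. We have two carbonyl groups side by side and an alkene next to one of them. The four labelled carbons stand in a row, C3, C2, C9, C5, and these four are the ones we keep an eye on.

Our convention, and no finding, settles which of several like atoms carries a label into the next step; apart from that an atom keeps its label through the whole chain. From the first structure to the last, by the labels: C3-C9 and C5-C2 are there at the end and were not at the start; C9-C5 was there at the start and is not at the end; C3-C5 forms and breaks again on the way.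

What do we want to know? Which bonds change in each step, what molecule does each step give, how far has each bond come at each saddle point, and how high does each saddle point lie?

We take the first step. In step 1 C3-C5 forms and C9-C5 breaks. That gives `CC(C)(C=O)C=C=O`, with labels `C[C:3](C)([CH:5]=O)[CH:2]=[C:9]=O`. We read off it what has changed. In the reactant C5 sits on C9; in the product it sits on C3. The whole formyl group, hydrogen and oxygen included, has a new neighbour. C3 now has four carbon neighbours: the two methyl groups, C5 and C2. C3-C2 drops to a single bond, and C9-C2 rises to a double bond. C9 keeps its double bond to oxygen and has C2 as its only carbon neighbour; two double bonds meet at it, a ketene group. The molecule is an open chain, as the reactant is.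

At the saddle point of this step the reacting atoms form a ring of four atoms: C3, C2, C9 and C5. How distant is C5 from each of its two partners there? The optimised structure has C9-C5 at 1.91 Å and C3-C5 at 1.98 Å at the saddle point of step 1. To put bond orders beside the lengths we need a convention: the bond orders are of Wiberg's kind, in the IAO basis and the charges are IAO charges, at B3LYP-D3(BJ)/def2-SVP on the data set's geometries. On that scale we find a C9-C5 bond order of 0.42 at the saddle point of step 1 and a C3-C5 bond order of 0.43. The two bonds of the carbon backbone show a C3-C2 bond order of 1.19 and a C9-C2 bond order of 1.19.

How high does this saddle point lie? What is given here are electronic energies, without zero-point or thermal corrections, at B3LYP-D3/TZVP in the gas phase, and a barrier counts from the molecule before its step, optimised on its own. Energies: the RGD1 data set's own, at B3LYP-D3/TZVP; bond orders and charges: ours, at B3LYP-D3(BJ)/def2-SVP on its geometries; the set tied each saddle point to its reaction by a trained classifier and reports no path followed from any of them at a DFT level. The data set lists step 1 in the opposite direction: there the side told here as the reactant is listed as the product, and the barrier told here is counted from the data set's own energies of the saddle point and of that side. The calculation finds a barrier of 67.9 kcal/mol for step 1. Beside it stands a reaction energy of 5.4 kcal/mol for step 1.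

Now the second step, with the ketene aldehyde as its reactant. In step 2 C3-C9 and C5-C2 form and C3-C5 breaks. The product is `CC1(C)C(=O)C1C=O`, with labels `C[C:3]1(C)[C:9](=O)[CH:2]1[CH:5]=O`. In the reactant of this step C5 sits on C3; in the product it sits on C2. C3 and C9, which had only C2 between them in the reactant, are bonded to each other in the product. A ring of three atoms has closed: C3, C9 and C2. C2-C9 drops to a single bond. C9 keeps its oxygen and is a ketone carbon inside the ring; C3 keeps its two methyl groups; C2 bears one hydrogen and the formyl group.

At the saddle point of this step the reacting atoms form a ring of four atoms, C3, C9, C2 and C5. Three sides of that ring are bonds drawn as forming or breaking; how long is each? In the calculation we meet C3-C9 at 1.63 Å and C5-C2 at 1.69 Å and C3-C5 at 1.68 Å at the saddle point of step 2. Their bond orders come out as a C3-C9 bond order of 0.67, a C5-C2 bond order of 0.66 and a C3-C5 bond order of 0.65. The fourth side of the ring has a C2-C9 bond order of 1.25.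

And how high is this one? Computed for it is a barrier of 68.1 kcal/mol for step 2. Alongside we write a reaction energy of 17.8 kcal/mol for step 2. In the other direction there is a reverse barrier of 50.3 kcal/mol for step 2.

With all three structures on the board, what does the energy profile of this road look like as a whole? We have joined these steps, which the data set holds as separate entries: one entry's product is the next entry's reactant, and its energies in the two entries agree within 0.05 kcal/mol. The numbers do not say that a molecule would take this road. On one common scale we have the saddle point of step 1 lying 67.9 kcal/mol above the starting molecule. Next to it we mark the product of step 1 lying 5.4 kcal/mol above the starting molecule. Two measures stand side by side: the largest barrier is step 2's, 68.1 kcal/mol; the largest rise, 73.5 kcal/mol, runs from the starting molecule to step 2's saddle point; both end at that saddle point: judged by electronic energy, no step of this chain is called the slowest. Laid on the common scale, the product of step 1 lies 5.4 kcal/mol above the starting molecule; step 2's barrier is 68.1 kcal/mol; so its saddle point lies 73.5 kcal/mol above the starting molecule. As for the three-membered ring ketone, the end of this chain lies 23.2 kcal/mol above the starting molecule. Standing at the middle structure, we note that from the product of step 1 the way back is lower than the way on: 62.5 kcal/mol back over step 1's saddle point, 68.1 kcal/mol on over step 2's. Across the whole board, the largest rise from a point of this chain to a later saddle point is 73.5 kcal/mol, from the starting molecule to the saddle point of step 2. And for the top of the drawing, no point of this chain lies higher than the saddle point of step 2, 73.5 kcal/mol above the starting molecule.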